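`C[B-:8](C)([CH2:2][CH:4]=[CH2:6])[NH+:5]=[CH2:9]`

On boron B8 of the adduct in `C[B-:8](C)([CH2:2][CH:4]=[CH2:6])[NH+:5]=[CH2:9]>>C[B:8](C)[NH:5][CH2:9][CH2:6][CH:4]=[CH2:2]` sit two methyl groups, N5 and the allyl chain, bonded through its methylene end C2. The chain runs from C2 through C4 to C6, with its double bond between C4 and C6. N5 carries one hydrogen and a double bond to C9, a methylene end, and the drawing puts a formal plus charge on N5 and a formal minus charge on B8. The step drawn here, read from left to right, is a transfer of the allyl group from boron to the imine carbon within the adduct of an allylborane with an imine, over a ring of six, giving an aminoborane. C6-C9 forms and C2-B8 breaks. C4-C2 rises to a double bond, C6-C4 drops to a single bond, and N5-C9 drops to a single bond. In the product, C9 bears C6 as well as N5, C2 is a terminal methylene, and B8 and N5 are neutral as drawn. Electronic energies in the gas phase, barriers from the reactant at its lowest located minimum; both levels on geometries from B3LYP-D3(BJ)/def2-SVP. The path computed for this step runs through the boat saddle point. From B3LYP/def2-SVP to B3LYP-D3(BJ)/def2-SVP this step's barrier goes from 11.0 kcal/mol to 9.3 kcal/mol: by -1.7 kcal/mol. Computed alike, 192 steps of its class show a median move of -1.5 kcal/mol; the middle eight tenths reach from -2.7 kcal/mol to -0.6 kcal/mol: this step lies inside that span. Add the class's median to a barrier at B3LYP/def2-SVP: in eight of ten or more of these steps the sum lay within 1.2 kcal/mol of the barrier at B3LYP-D3(BJ)/def2-SVP; on a next step of the class allow for as much. The bare distance between this step's two barriers is 1.7 kcal/mol; the median puts the sum at 9.5 kcal/mol, a distance of 0.2 kcal/mol: within the allowance. This step belongs to the 192 steps counted.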